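I start with what is drawn. One partner is a bare fluoride ion, `[F-:7]`, carrying a formal negative charge and nothing else. The other is `CC(=O)[CH2:2][Br:3]`. Its reacting carbon, C2, is a methylene carbon. On one side C2 holds the bromine Br3. On the other side it is joined to a carbonyl carbon, and that carbonyl carbon bears a methyl group. So the reacting centre sits directly next to a ketone group.

Now the products: `CC(=O)[CH2:2][F:7]` and `[Br-:3]`. The carbon skeleton is unchanged. The ketone is still there, and so is the methyl group. Only two bonds differ. F7-C2 forms. C2-Br3 breaks. The formal negative charge goes from one halogen to the other. I write the whole thing down once: `[F-:7].CC(=O)[CH2:2][Br:3]>>CC(=O)[CH2:2][F:7].[Br-:3]`.

That fixes my questions. Where on the path does the transition state lie? How high is it? Where do the two halogens stand around C2 at that point? Do the bonds change in a single sweep, or is there a pause between them? And what does the molecule look like once the top has been passed?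

I need conventions to talk about any of this. For the bonding language, the charges are IAO charges and the bond orders are of Wiberg's kind, in the IAO basis. For the energies, barriers are counted from the complex of the two partners; the geometries were optimised in that medium too; unless something else is named they are given in electronic energy, in a conductor-like polarizable continuum model of acetonitrile, at B3LYP-D3(BJ)/ma-def2-SVP (with p functions on hydrogen).

I take the shape of the path as my starting point. Along the path the bonds change in one stage. Good, no intermediate to hunt for. I can walk straight through.

Next, the location of the top. I look at C2 with a halogen on each side and ask how each contact stands there. The calculation finds that at 34% of the stretch of the path in which the bonds change the electronic energy at B3LYP-D3(BJ)/ma-def2-SVP (with p functions on hydrogen) in a conductor-like polarizable continuum model of acetonitrile is 6.3 kcal/mol above the complex of the two partners, with F7-C2 at 2.01 Å (bond order 0.28), C2-Br3 at 2.37 Å (0.55). That point is the saddle point itself: the transition state comes at 34% of the stretch of the path in which the bonds change. As for its character, judged by how far the bond changes have come, the transition state is early.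

Now the height. The path's own level yields a barrier of 6.3 kcal/mol in electronic energy above the complex of the two partners at B3LYP-D3(BJ)/ma-def2-SVP (with p functions on hydrogen) in a conductor-like polarizable continuum model of acetonitrile. A single-point energy on the same geometry comes out as a barrier of 6.9 kcal/mol in electronic energy above the complex of the two partners at ωB97M-V/def2-TZVP//B3LYP-D3(BJ)/ma-def2-SVP (with p functions on hydrogen) in a conductor-like polarizable continuum model of acetonitrile.

I want a marker for each bond on its own. For the forming bond, F7-C2 reaches half of its change at 48% of the stretch of the path in which the bonds change. For the breaking bond, C2-Br3 reaches half of its change at 40% of that stretch. I note both and move on.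

What remains is the far side of the top. There I look at the same three atoms again: how close the fluorine now sits to C2, what is left of the contact to the bromine, and where the energy stands relative to the starting complex. On the product side of the saddle point, at 74% of the stretch of the path in which the bonds change the electronic energy at B3LYP-D3(BJ)/ma-def2-SVP (with p functions on hydrogen) in a conductor-like polarizable continuum model of acetonitrile is 8.5 kcal/mol below the complex of the two partners, with F7-C2 at 1.54 Å (bond order 0.72), C2-Br3 at 2.75 Å (0.11).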